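The bonds to be made and broken can be read off the labelled reaction `C[N-:1][N+:7]#[C:9]C(F)(F)F.N#CC[CH:5]=[CH2:6]>>C[N:1]1[N:7]=[C:9](C(F)(F)F)[CH2:6][C@H:5]1CC#N`. Two bonds form, C9-C6 and N1-C5, and no atom is lost: every atom of the two reactants reappears in the product. The step drawn here, read from left to right, is a 1,3-dipolar cycloaddition of a nitrile imine to an alkene.

The nitrile imine `C[N-:1][N+:7]#[C:9]C(F)(F)F` is an open chain of three reacting atoms, N1, N7 and C9. N1 carries a methyl group and a formal negative charge. N7 carries a formal positive charge and bears no substituent. C9 is joined to N7 by a triple bond as drawn, and its other neighbour is the carbon of a trifluoromethyl group. The alkene `[CH2:6]=[CH:5]CC#N` supplies the other two reacting atoms, C5 and C6, joined by a double bond. C6 is a methylene end with two hydrogens. C5 has one hydrogen and a cyanomethyl group, so the cyano group stands one methylene unit away from the reacting carbon.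

The new bonds join the ends of the chain to the ends of the alkene in one particular orientation: C9, with its trifluoromethyl group, bonds to the methylene end C6, and N1, with its methyl group, bonds to C5, the carbon bearing the cyanomethyl group. In the same step, C9-N7 drops to a double bond and C6-C5 drops to a single bond. N1-N7 is drawn as a single bond on both sides of the reaction. Both formal charges are absent from the drawn product.

That product, `C[N:1]1[N:7]=[C:9](C(F)(F)F)[CH2:6][C@H:5]1CC#N`, is a neutral ring of five atoms, closed through N1, N7, C9, C6 and C5. N1 keeps its methyl group inside the ring framework, and the double bond of the ring lies between N7 and C9, with the trifluoromethyl group still on C9. C6 is now a ring methylene unit. C5 holds its hydrogen and the cyanomethyl group and is drawn as a stereocentre. The methyl, trifluoromethyl and cyanomethyl groups pass through the step with their own bonds off the list of changes.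

At the saddle point, the reacting atoms form a ring of five atoms.

A bond's progress is the share made of its change in Wiberg bond order from end to end of the path; the energies, electronic, in the gas phase, at B3LYP-D3(BJ)/def2-SVP, count from the complex of the two partners. 7.4 kcal/mol up to the saddle point, -62.6 kcal/mol from end to end of the path. The saddle point in numbers: C9-C6 2.28 Å (bond order 0.25) and N1-C5 2.55 Å (bond order 0.18). On the mean the two forming bonds have come 21% of their way at the saddle point; the 273 steps of its class computed alike show a median of 23%, eight of ten between 19% and 26%: this step lies inside that span. Cut in two at their median reaction energy, -56.0 kcal/mol, these steps part so: the more downhill half has its saddle points at a median of 22%, the other half at 25%: in this class the bonds have come less far at the saddle points of the more downhill steps; this step is of the more downhill half. Beside two other classes computed alike, from the most downhill on, each with its median reaction energy and the median of how far the bonds have come at its saddle points: this step's class, 273 steps: -56.0 kcal/mol, 23%; a transfer of two hydrogens from formic acid to an imine, drawn as one step, 37 steps: -17.3 kcal/mol, 50%; a Chugaev elimination, 42 steps: +2.6 kcal/mol, 45%. Eight of ten or more of the steps of this step's class keep within 4 points of its median; allow for as much on a next step of the class; less far the more downhill that next step is.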